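On the left of `N#CC[C@@H:1]1[CH2:6][CH2:7][C:5]1=O>>N#CC[CH:1]=[CH2:6].O=[C:5]=[CH2:7]`, C1 carries a cyanomethyl group and one hydrogen, and its neighbour C5 carries the carbonyl oxygen. The step drawn here, read from left to right, is a [2+2] cycloreversion of a cyclobutanone to a ketene and an alkene. The starting ketone has a four-membered ring made only of carbon atoms. Within that ring, C6 and C7 are methylene carbons, and C1 is drawn as a stereocentre. Two ring bonds on opposite sides of the ring break: C1-C5 and C7-C6. C7-C5 rises to a double bond, and this gives the ketene, with oxygen on C5 and a methylene end at C7. C6-C1 rises to a double bond, and this gives the alkene, a nitrile with the cyanomethyl group and one hydrogen on C1 and a methylene end at C6. Electronic energies in the gas phase, barriers from the reactant at its lowest located minimum; both levels on geometries from B3LYP-D3(BJ)/def2-SVP. +2.1 kcal/mol: by so much this step's barrier moves from M06-2X/def2-TZVP, 54.9 kcal/mol, to ωB97M-V/def2-TZVP, 57.0 kcal/mol. Among the 44 steps of its class computed alike the median move is +2.2 kcal/mol; between +1.9 kcal/mol and +3.2 kcal/mol lie eight of ten: this step lies inside that span. For a next step computed alike expect the barrier at ωB97M-V/def2-TZVP within 1.0 kcal/mol of its barrier at M06-2X/def2-TZVP plus the class's median: it held in eight of ten or more of these steps. With nothing added this step's barriers at M06-2X/def2-TZVP and at ωB97M-V/def2-TZVP lie 2.1 kcal/mol apart; the class's median added gives a sum of 57.1 kcal/mol, 0.1 kcal/mol away: within the allowance. This step is itself among the 44 steps counted.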